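The bonds that have to be made and broken are named here by the atom labels of the reaction as drawn, `[CH:3]#[N+:4][NH-:7].C/[CH:5]=[N:1]/c1ccc([N+](=O)[O-])cc1>>C[C@H:5]1[NH:7][N:4]=[CH:3][N:1]1c1ccc([N+](=O)[O-])cc1`. As drawn, from left to right, this step is a 1,3-dipolar cycloaddition of a nitrile imine to an imine. C3-N1 forms between the terminal carbon of the nitrile imine and the nitrogen of the imine, and N7-C5 forms between the terminal nitrogen of the nitrile imine and the imine carbon. No atom leaves its partner in this drawing. The nitrile imine is a chain of three heavy atoms, C3, N4 and N7. C3 carries one hydrogen and is triply bonded to N4; N4 bears the formal positive charge, and N7, which also carries one hydrogen, bears the formal negative charge. The imine is a neutral molecule with a carbon-nitrogen double bond, drawn in the E arrangement. Its carbon, C5, bears a methyl group and a hydrogen, and its nitrogen, N1, bears a phenyl ring with a nitro group in the para position. In the product N1-C5 drops to a single bond, and the C3-N4 triple bond of the nitrile imine appears as a double bond. The product carries no formal charge on N4 or N7, and C3, N4, N7, C5 and N1 make up a five-membered ring. C5 is a stereocentre in the product, drawn with one configuration. No structure was relaxed in a solvent model: each such model acts on the gas-phase geometries as they are; barriers are heights above the separated molecules; all barriers rest on electronic energies from B3LYP-D3(BJ)/def2-SVP. In a conductor-like polarizable continuum model of acetonitrile this step's barrier is 7.4 kcal/mol; in the SMD (solvation model based on density) continuum model of acetonitrile it is 6.1 kcal/mol, and the shift is -1.3 kcal/mol. Taking the 38 counted steps of the class together, the shifts centre on a median of -0.9 kcal/mol, with eight of ten inside -1.5 kcal/mol to -0.3 kcal/mol; this step is one of the counted; it lies within that span. For a further step that belongs to this class, the barrier in the conductor-like model of acetonitrile less 0.9 kcal/mol serves as the estimate of the one in the SMD model of acetonitrile, the margin being 0.6 kcal/mol, the span's greatest distance from the median; that margin is on the change of model alone; with 0.6 kcal/mol of margin on 0.9 kcal/mol, eight cases of ten share the sign of the shift, while its size runs from -1.5 kcal/mol to -0.3 kcal/mol. On the present step 7.4 kcal/mol less 0.9 kcal/mol comes out at 6.5 kcal/mol, while the SMD model of acetonitrile gives 6.1 kcal/mol, so that 0.4 kcal/mol lies between the two, inside the margin; without the 0.9 kcal/mol of the rule the gap is 1.3 kcal/mol.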